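Which bonds are new, which are gone, and between which labelled atoms, in the step `C[S@:1](=O)[O:7][CH2:5][C:9]#[C:6]c1cccnc1>>C[S@:1](=O)(=[O:7])[C:6](c1cccnc1)=[C:9]=[CH2:5]`? The step drawn here, read from left to right, is a [2,3] rearrangement of a propargyl sulfinate to an allenyl sulfone.

In the reactant, S1 carries a methyl group, an oxo oxygen and O7, and O7 links S1 to the methylene carbon C5. C5 is bonded to the alkyne carbon C9, and the pyridyl group sits on the other alkyne carbon, C6. The atoms S1, O7, C5, C9 and C6 form an open chain of five atoms, with S1 and C6 as its two ends. One bond is new on the product side: C6-S1 forms and joins those ends. One bond is gone: C5-O7 breaks. O7-S1 rises to a double bond. C9-C5 rises to a double bond. C6-C9, a triple bond in the reactant, is a double bond in the product. The product is a sulfone in which S1 has four neighbours: the methyl group, two oxo oxygens and C6. C6 also bears the pyridyl group, C9 is the central carbon of the allene, and C5 is its terminal methylene carbon.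

By reaction energy is meant the difference between the reactant and the product, each at its lowest located minimum; the geometries come from B3LYP-D3(BJ)/def2-SVP and stay the same at both levels; electronic energies in the gas phase are used throughout. This step's reaction energy is 1.6 kcal/mol at B3LYP-D3(BJ)/def2-SVP and -12.8 kcal/mol at B3LYP-D3(BJ)/def2-TZVP: the reaction energy shifts by -14.4 kcal/mol; the two levels give the reaction energy opposite signs. Within the class, over 78 counted steps, the median shift is -14.3 kcal/mol and eight of ten fall between -15.3 kcal/mol and -13.1 kcal/mol; this step is among those counted and lies inside that span. On a further step of the class, the reaction energy at B3LYP-D3(BJ)/def2-TZVP is estimated as the one at B3LYP-D3(BJ)/def2-SVP less 14.3 kcal/mol, with a margin of 1.2 kcal/mol, as far as that span reaches from the median; what the margin covers is the shift's spread among the counted steps, not the error of either level. Applied to this step, the rule turns 1.6 kcal/mol into -12.7 kcal/mol (less 14.3 kcal/mol); at B3LYP-D3(BJ)/def2-TZVP the calculation gives -12.8 kcal/mol; the two values lie 0.1 kcal/mol apart, inside the margin.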